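Which groups sit on or next to the reacting atoms of this step, `COC(=O)C[C:9](=[O:5])[CH:4]=[C:10]=[O:3].C[C:6]#[CH:2]>>COC(=O)C[c:9]1[o:5][c:6](C)[cH:2][c:10](=[O:3])[cH:4]1`? The step drawn here, read from left to right, is a [4+2] cycloaddition of an alpha-oxoketene with an alkyne to a 4H-pyran-4-one.

The left side holds two molecules. In `COC(=O)C[C:9](=[O:5])[CH:4]=[C:10]=[O:3]`, a methyl ester ends an open chain. The methylene group of that ester stands on the ketone carbon C9, whose oxygen is O5. C4 carries one hydrogen, and C10 is the ketene carbon that holds O3. The other molecule, `[CH:2]#[C:6]C`, is propyne: C6 carries the methyl group and C2 the terminal hydrogen.

What stands on the right side? One molecule, `COC(=O)Cc1cc(=O)cc(C)o1`, whose ring has six members, one of them an oxygen atom.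

Which bonds are new? Two bonds form, O5-C6 and C10-C2, and none breaks. Each new bond has a carbon of propyne at one end: C6 with its methyl group, C2 with its hydrogen. At the other ends stand the ketone oxygen O5 and the ketene carbon C10.

Which bonds of the two reactants change their drawn order? O5-C9 drops to a single bond, and O5 becomes the ring oxygen. C4-C10 drops to a single bond as well. C9-C4 rises to a double bond. The triple bond C6-C2 becomes a double bond.

A single level serves throughout, B3LYP-D3(BJ)/def2-SVP in the gas phase, for geometries and harmonic frequencies too; for both reaction energies the reactant side's energy is taken off the product side's: a difference between the separate, relaxed molecules of the two sides; in this class two molecules become one. The electronic reaction energy of this step, -62.1 kcal/mol, becomes -56.6 kcal/mol with zero-point energy: the correction amounts to +5.5 kcal/mol. Every vibration keeps some energy even at absolute zero, its zero-point energy; two molecules end as one, so free motion has turned into further vibrations, and the product side holds more zero-point energy. For the 22,029 computed steps of whatever class in which two molecules become one, the largest with 28 non-hydrogen atoms, the median of the corrections is +4.5 kcal/mol and four in five fall between +3.4 kcal/mol and +5.6 kcal/mol; without a class to go by, the estimate is the electronic reaction energy plus 4.5 kcal/mol, give or take 1.1 kcal/mol. That count is mostly of cycloadditions, though, and a whole class of any kind can lie outside its margin. Narrowed to this class (277 counted steps) the median correction is +5.6 kcal/mol and four in five fall between +5.1 kcal/mol and +6.2 kcal/mol; this step lies inside that range. To estimate the reaction energy with zero-point energy of a further step of this class, add 5.6 kcal/mol to its electronic reaction energy and allow 0.6 kcal/mol, that range's farthest reach from its median; a margin here is on the correction alone, not on the reaction energy's own accuracy. For this step the count of molecules alone leads to -57.6 kcal/mol, the calculation to -56.6 kcal/mol: a gap of 1.0 kcal/mol, inside the count's margin of 1.1 kcal/mol. The class's rule on this step: -62.1 kcal/mol plus 5.6 kcal/mol gives -56.5 kcal/mol, 0.1 kcal/mol from the computed -56.6 kcal/mol, inside the class's margin of 0.6 kcal/mol; on this step the class's rule is the closer of the two.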